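`[CH:6]#[N+:3][NH-:9].COC[CH:2]=[CH2:4]`

Two bonds have to be made here: C6-C2 forms and N9-C4 forms. No bond is broken outright. The three-atom partner is `[CH:6]#[N+:3][NH-:9]`, a chain running from the carbon C6 through the positively charged N3 to the negatively charged N9, with one hydrogen on each end atom. The other partner is the allyl methyl ether `COC[CH:2]=[CH2:4]`, where C2 is the inner alkene carbon that carries the methoxymethyl group and C4 is the methylene end. In the product `COC[C@H:2]1[CH:6]=[N:3][NH:9][CH2:4]1` these atoms sit in a five-membered ring.

The drawn structures also show what happens to the bonds that stay. C6-N3 is drawn triple in the starting chain and double in the product. C2-C4 drops to a single bond. C2 ends up with four different neighbours, so a stereocentre is created there. The methoxymethyl group takes no part in the bond changes and is carried along unchanged on C2.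

At the transition state the reacting atoms form a ring of five atoms: C6, N3, N9, C4 and C2. That leaves several questions which a drawing does not settle. Where along the path does the transition state lie? How far have the two new bonds come at that place? Is there any stop on the way? How high is the climb?

A word on conventions comes ahead of the numbers: the bond orders are of Wiberg's kind, in the IAO basis. For the energies, unless something else is named, an energy here is an electronic energy at B3LYP-D3(BJ)/def2-SVP in the gas phase, and a barrier is counted from the complex of the two partners.

I start at the reactant end and look at the two gaps that have to close, carbon to carbon on one side and nitrogen to carbon on the other. In the calculation, 1% into the stretch of the path in which the bonds change, the electronic energy at B3LYP-D3(BJ)/def2-SVP in the gas phase stands at 6.3 kcal/mol above the complex of the two partners; C6-C2 is 2.74 Å long (bond order 0.05), N9-C4 is 2.73 Å long (0.06).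

The next thing to ask is where the top of the hill sits. According to the computed path, the transition state lies at 36% of the stretch of the path in which the bonds change. Measured on the bonds themselves, judged by how far the bond changes have come, the transition state is early.

Which of the two new bonds has come further at that top? The bond orders say that at the transition state, C6-C2 and N9-C4 are about equally far along. A little beyond the top each bond has its own midpoint: C6-C2 reaches half of its change at 52% of the stretch of the path in which the bonds change, and N9-C4 reaches half of its change at 56% of that stretch.

Does the system rest anywhere between the two ends? As for the overall form of the profile, the path runs in one stage.

Now to the product end, where the ring is closing. The things to look at are again the two new contacts, their lengths set against their bond orders, and the energy relative to the starting complex. There, 96% into the stretch of the path in which the bonds change, the electronic energy at B3LYP-D3(BJ)/def2-SVP in the gas phase stands at 40.7 kcal/mol below the complex of the two partners; C6-C2 is 1.59 Å long (bond order 0.95), N9-C4 is 1.72 Å long (0.89).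

What remains is the height of the climb, the number I care about when I judge a cycloaddition like this one. The path's own level yields a barrier in electronic energy above the complex of the two partners at B3LYP-D3(BJ)/def2-SVP in the gas phase that comes to 10.9 kcal/mol. A single-point energy on the same geometries delivers a barrier in electronic energy above the complex of the two partners at ωB97M-V/def2-TZVP//B3LYP-D3(BJ)/def2-SVP in the gas phase that comes to 11.9 kcal/mol.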